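Let us put `C#[C:3][CH2:4][NH:1]C(C)=O` on the board and start where the forecaster started. The forecaster pictured this step as a carbene insertion into a carbon-hydrogen bond run backwards. What the drawing shows is plain enough. H4 sits on C4, and C4 carries the alkyne carbon C3 on one side and the amide nitrogen N1 on the other. C3-H4 forms, C4-H4 breaks and C4-C3 breaks, and we end with `C#[CH:3]` next to `[H]/[C-:4]=[NH+:1]/C(C)=O`, a fragment in which C4 keeps a single hydrogen and its link to N1. Three of the named atoms, C3, C4 and H4, make up the ring at the saddle point, and N1 stands outside it.

How did the barrier guess come about? The forecaster reasoned that two bonds are given up and that only one strong acetylenic bond to hydrogen, plus some help from nitrogen at the divalent carbon, would come back. It reasoned that the acetyl group on N1 would temper that help. The fragmentation was therefore expected to cost a great deal of energy. On top of that cost the forecaster assumed a further toll for the reverse insertion, because a nitrogen-stabilised carbene should be a reluctant partner. The forecaster added the two contributions and expected the result to be the forward barrier.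

For the geometry, the forecaster argued that so costly a step should have a saddle point that looks like the products. The forecaster pictured H4 bridging the two carbons, and it expected the new bond to C3 to be the shorter of the two contacts to hydrogen. The transition state was expected to be late.

Now we walk through what the optimised structures have, beginning with the hydrogen. In the starting amide we find C4-H4 measuring 1.10 Å at the reactant end of the path, and once acetylene is released we find C3-H4 measuring 1.09 Å at the product end of the path. Those are the two resting values between which H4 travels. At the saddle point the calculation finds C3-H4 measuring 1.41 Å at the transition state. For this contact, the forecast of 1.32 Å for C3-H4 was 0.09 Å too short, which counts as a hit. The other side of the bridge shows C4-H4 measuring 1.26 Å. The forecast of 1.50 Å for C4-H4 was 0.24 Å too long. Setting the two contacts side by side, C4-H4 at the transition state, 1.26 Å, is shorter than C3-H4, 1.41 Å. The guess that the new bond to C3 would be the shorter contact does not hold.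

Next we look at the carbon-carbon bond of the triangle. Its story runs between C4-C3 measuring 1.47 Å at the reactant end of the path and C4-C3 measuring 2.32 Å at the transition state.

Lengths alone do not say how far each bond has come, and for that we turn to bond orders. A word on terms: by bond order is meant the Wiberg bond order in the IAO basis, by charge the IAO charge, at B3LYP-D3(BJ)/def2-SVP. In the triangle we read a C3-H4 bond order of 0.37 at the transition state, a C4-H4 bond order of 0.56 and a C4-C3 bond order of 0.42. Outside the ring, the bond to nitrogen shows a C4-N1 bond order of 1.42. Expressed as progress, C4-C3 stands at 62% of its change in bond order, while C3-H4 stands at 41% of its change in bond order and C4-H4 stands at 40% of its change in bond order. Across the triangle, on average the three forming and breaking bonds stand at 48% of their change in bond order. On the question of where the saddle point lies, the blind forecast that the transition state would be late does not hold: the saddle point is central.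

That leaves the energy. Our convention on the board: unless something else is named, an energy here is an electronic energy at ωB97M-V/def2-TZVP on geometries from B3LYP-D3(BJ)/def2-SVP in the gas phase, and a barrier is counted from the minimum at the reactant end of the path. Between the two ends, the computed path has a reaction energy of 70.4 kcal/mol in electronic energy between the minima at the two ends of the path at ωB97M-V/def2-TZVP//B3LYP-D3(BJ)/def2-SVP in the gas phase. The climb from the amide to the three-membered saddle point comes out as a 92.1 kcal/mol barrier in electronic energy above the minimum at the reactant end of the path at ωB97M-V/def2-TZVP//B3LYP-D3(BJ)/def2-SVP in the gas phase. Against that number, the blind forecast of 72.0 kcal/mol for the barrier in electronic energy above the minimum at the reactant end of the path at ωB97M-V/def2-TZVP//B3LYP-D3(BJ)/def2-SVP in the gas phase was 20.1 kcal/mol too low.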